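In the step `CC(C)O[C:9](=[O:2])[CH2:3][Si:7](C)(C)C>>CC(C)O[C:9]([O:2][Si:7](C)(C)C)=[CH2:3]`, which bonds change between which atoms, and what barrier does the calculation give for it? In the reactant, C9 is the carbonyl carbon of an ester: it carries the doubly bonded O2, the oxygen of an isopropoxy group and the methylene carbon C3. C3 bears two hydrogens and stands between C9 and Si7. Si7 carries three methyl groups, which makes it the silicon of a trimethylsilyl group, and its fourth bond goes to C3. O2 is bonded to C9 alone. As drawn, from left to right, this step is a 1,3-shift of a silyl group from carbon to oxygen.

Both sides of the step hold the same atoms, neither side has a ring, and neither carries a formal charge. Four bonds change, all among C3, C9, O2 and Si7. Si7-C3 breaks and Si7-O2 forms, so the fourth bond of the silicon now goes to oxygen, while its three methyl groups stay in place. C3-C9 rises to a double bond, and C9-O2 drops to a single bond. The isopropoxy group stays on C9, its carbon-oxygen bonds are unchanged as drawn, and the two hydrogens stay on C3. New in the product are the oxygen-silicon bond and a terminal methylene end on C9, which now bears two singly bonded oxygens.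

The geometries come from B3LYP-D3(BJ)/def2-SVP; the barriers, electronic energies in the gas phase, count from the reactant at its lowest located minimum. This step's barrier is 40.1 kcal/mol at B3LYP-D3(BJ)/def2-SVP and 38.5 kcal/mol at B3LYP-D3(BJ)/def2-TZVP: it moves by -1.6 kcal/mol. Eight of ten of the 118 steps of its class computed alike show a move between -2.1 kcal/mol and -1.2 kcal/mol, with a median of -1.6 kcal/mol: this step lies inside that span. Add the class's median to a barrier at B3LYP-D3(BJ)/def2-SVP: in eight of ten or more of these steps the sum lay within 0.5 kcal/mol of the barrier at B3LYP-D3(BJ)/def2-TZVP; on a next step of the class allow for as much. On this step itself 40.1 kcal/mol with the median added gives 38.5 kcal/mol, 0.0 kcal/mol from the 38.5 kcal/mol at B3LYP-D3(BJ)/def2-TZVP: within that allowance; without the median added the miss is 1.6 kcal/mol; this step is itself among the 118 steps counted.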